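`C[C@@H](C(=O)N[C@H]1CC(=O)O[C@@H]1O)n1c(n([c:8]c(N(C[CH:7]=[CH2:3])C(c2ccc(cc2)Nc2cnc3c(n2)cccc3)=O)c1=O)C)=O`

How much does it cost the open valence on C8 to bond to C7 of the allyl group? Here is the step as drawn: `C[C@@H](C(=O)N[C@H]1CC(=O)O[C@@H]1O)n1c(n([c:8]c(N(C[CH:7]=[CH2:3])C(c2ccc(cc2)Nc2cnc3c(n2)cccc3)=O)c1=O)C)=O>>c1cc(ccc1Nc1nc2ccccc2nc1)C(N1C[C@@H:7]([c:8]2c1c(n([C@@H](C)C(=O)N[C@@H]1[C@H](OC(=O)C1)O)c(n2C)=O)=O)[CH2:3])=O`

Read left to right, the step is a five-membered ring closure by an aryl radical on an allyl group. Now I read the drawing. The reactant has a six-membered ring with two carbonyl groups. C8 is the ring carbon with the open valence. One neighbour of C8 is a ring nitrogen bearing a methyl group. The other is the ring carbon bearing the amide nitrogen. That nitrogen carries the allyl group and an acyl group with an aryl ring on it. In the allyl group, C7 is the inner alkene carbon and C3 the terminal methylene.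

One bond forms, C7-C8, and none breaks. C3-C7 is a double bond in the reactant. In the product it falls to a single bond, and the open valence sits on C3.

How far apart are C7 and C8 in the transition structure, and how much has the alkene bond stretched there? The transition state has C7-C8 of length 2.25 Å in the transition structure and C3-C7 at 1.35 Å at the saddle. Beside that, the reactant has C3-C7 of length 1.33 Å at the path's reactant end. The product shows C7-C8 of length 1.53 Å at the path's end and C3-C7 at 1.48 Å at the product end of the path.

Now the energy. For the numbers below, counting starts at the path's first minimum, in gas-phase free energy (298 K and 1 atm, low modes treated after Grimme). Behind both geometries and energies stands a neural network potential named OrbMol v2. The ring closure comes with a 4.3 kcal/mol barrier. And where does the step finish? The calculation yields a reaction energy of -25.0 kcal/mol between the path's two minima. The barrier rests on a single initial conformer. The potential approximates ωB97M-V in def2-TZVPD.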